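The question: for the step `C[N-:5][N+:7]#[C:6]C(F)(F)F.C/[CH:8]=[CH:3]\C=O>>C[N:5]1[N:7]=[C:6](C(F)(F)F)[C@H:3](C=O)[C@@H:8]1C`, how high is the barrier, how long are the two forming bonds at the transition state, and where does that transition state stand along the path?

A forecaster could see the structures, the bonds that change, the level and the medium; it could see no number of the calculation. As drawn, from left to right, this step is a 1,3-dipolar cycloaddition of a nitrile imine to an alkene. Partner A is `C[N-:5][N+:7]#[C:6]C(F)(F)F`, which bears N5, C6 and N7, and partner B is `C/[CH:8]=[CH:3]\C=O`, which bears C3 and C8. Two bonds form, C6-C3 and N5-C8, and they close a ring of five atoms. C3-C8 drops to a single bond. In the drawn product, N7 is joined to C6 by a double bond and to N5 by a single bond. C6 bears the trifluoromethyl group, C3 bears the aldehyde group, and C8 and N5 each bear a methyl group.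

The forecaster reasoned that the trifluoromethyl group would draw density from the dipole. It reasoned that the aldehyde group would draw density from the alkene, so that both partners would be electron poor. The forecaster expected a weaker interaction from this pairing, and it expected the barrier to be raised accordingly. The forecaster judged that the carbon end of the dipole would bond more strongly and that the conjugating aldehyde group on C3 would help that bond. C6-C3 should therefore be the shorter of the two forming bonds, and N5-C8 should trail because N5 had to reach a carbon bearing a methyl group. The forecaster reasoned that the step would be strongly exothermic because two strong sigma bonds would form. It concluded that the transition state would be early, with both forming bonds still long relative to their final values.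

Now the calculation. Its transition state is s-cis: the oxygen of the carbonyl group on C3 lies on the same side of its bond to C3 as the double bond C3-C8, and the reacting atoms form a ring of five atoms. For the energies, unless the sentence names something else, read every energy as electronic energy at ωB97M-V/def2-TZVP on geometries from B3LYP-D3(BJ)/def2-SVP in the gas phase and every barrier as measured from the separated molecules. Over the whole step the calculation arrives at a reaction energy that comes to -72.1 kcal/mol in electronic energy between the separate, relaxed molecules of the two sides at ωB97M-V/def2-TZVP//B3LYP-D3(BJ)/def2-SVP in the gas phase. The path runs in one stage.

How high is the climb? With the saddle point and the minima on both sides kept as optimised at B3LYP-D3(BJ)/def2-SVP, the barrier in electronic energy above the separated molecules in the gas phase comes to 7.8 kcal/mol at B3LYP/6-31G(d), 4.7 kcal/mol at ωB97X-D/6-311+G(d,p), 3.5 kcal/mol at ωB97X-D/def2-SVP and 5.0 kcal/mol at ωB97M-V/def2-TZVP. The blind forecast of 13.0 kcal/mol for the barrier in electronic energy above the separated molecules at ωB97M-V/def2-TZVP//B3LYP-D3(BJ)/def2-SVP in the gas phase was 8.0 kcal/mol too high.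

The ring-closing distances come next. The optimised structure has C6-C3 at 2.43 Å at the transition state, beside C6-C3 at 1.53 Å at the product end of the path. The blind forecast of 2.22 Å for C6-C3 at the transition state was 0.21 Å too short. On the nitrogen side the calculation places N5-C8 at 2.29 Å, beside N5-C8 at 1.48 Å at the product end of the path. The blind forecast of 2.50 Å for N5-C8 at the transition state was 0.21 Å too long.

Turning to the frontier orbitals of the two molecules, the gap from the HOMO of partner B to the LUMO of partner A at B3LYP-D3(BJ)/def2-SVP, 5.5 eV, is larger than the gap from the HOMO of partner A to the LUMO of partner B at B3LYP-D3(BJ)/def2-SVP, 5.2 eV. To follow the electrons and the bonds along the path, note that by bond order is meant the Wiberg bond order in the IAO basis, by charge the IAO charge, at B3LYP-D3(BJ)/def2-SVP. Partner A has given up 0.04 e of charge at the transition state, and partner B has taken up 0.04 e of charge at the transition state.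

What remains is the position of the saddle point on the path. The bond order of C6-C3 at the transition state, 0.20, and that of N5-C8, 0.24, are about the same. Among the bonds present from the start, the calculation assigns C6-N7 with a bond order of 2.03 at the transition state, C3-C8 with a bond order of 1.56 and N5-N7 with a bond order of 1.51. C6-C3 stands at 21% of its change in bond order, and N5-C8 stands at 25% of its change in bond order. At the transition state, N5-C8 and C6-C3 are about equally far along. The two forming bonds have made 23% of their change in bond order on average at the transition state. The blind forecast that the transition state would be early holds: the transition state is early.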